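B: In this step, does the new bond to nitrogen trail the two bonds that break, or lead them?

A: Start from the drawing: `C[C:2](C)(c1ccncc1)[C:5](=[O:8])[N-:6][Cl:3]>>C[C:2](C)(c1ccncc1)[N:6]=[C:5]=[O:8].[Cl-:3]`.

A: As drawn, from left to right, this step is a Hofmann rearrangement of an N-haloamide anion to an isocyanate and a halide ion.

B: What has to change?

A: C2 carries two methyl groups and a pyridine ring, and it is bonded to the carbonyl carbon C5. N6 bears the negative charge and also holds Cl3. In the product C2 sits on N6, and chlorine has left as chloride. So C2-N6 forms, while C2-C5 and N6-Cl3 break. C5-N6 rises to a double bond.

B: Is there a stop on the way, with chlorine gone and C2 still on C5?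

A: Along the path the bonds change in one stage. The reactant has C2-C5 measuring 1.57 Å at the reactant end of the path and N6-Cl3 measuring 1.81 Å.

B: And the saddle point itself?

A: The optimised structure has 2.23 Å for C2-N6 and 1.82 Å for C2-C5 and 2.36 Å for N6-Cl3 at the transition state.

B: How far has each bond come there?

A: By bond order is meant the Wiberg bond order in the IAO basis, by charge the IAO charge. C2-N6 stands at 20% of its change in bond order at the transition state, C2-C5 stands at 43% of its change in bond order and N6-Cl3 stands at 60% of its change in bond order. On average the three forming and breaking bonds stand at 41% of their change in bond order, and this is a central transition state.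

B: Which of the two breaking bonds retains the weaker link at that point?

A: The bond order of N6-Cl3 at the transition state, 0.36, is smaller than that of C2-C5, 0.51.

B: Then back to my question. What is the sequence along the path?

A: Along the path C2-N6 lags behind N6-Cl3, and along the path C2-C5 changes before C2-N6.

B: Which atom takes up the electrons as chlorine departs?

A: For the departing atom, the calculation has Cl3 with a charge of -0.14 e at the reactant end of the path and Cl3 with a charge of -0.66 e at the transition state. On the nitrogen it has N6 with a charge of -0.53 e at the reactant end of the path and N6 with a charge of -0.35 e at the transition state.

B: How high is the climb to the saddle point?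

A: Unless something else is named, an energy here is a free energy (low modes after Grimme, 1 M) at B3LYP-D3(BJ)/ma-def2-SVP (with p functions on hydrogen) in a conductor-like polarizable continuum model of water and a barrier is counted from the minimum at the reactant end of the path; the geometries were optimised in that medium too. Crossing it takes an 11.6 kcal/mol barrier at B3LYP-D3(BJ)/ma-def2-SVP (with p functions on hydrogen) in a conductor-like polarizable continuum model of water, in free energy (low modes after Grimme, 1 M), above the minimum at the reactant end of the path.

B: And where does the step end?

A: It closes with a -50.0 kcal/mol reaction energy at B3LYP-D3(BJ)/ma-def2-SVP (with p functions on hydrogen) in a conductor-like polarizable continuum model of water, in free energy (low modes after Grimme, 1 M), between the minima at the two ends of the path. On the same geometries the more reliable ωB97M-V/def2-TZVP puts this step's barrier about 9 kcal/mol higher than B3LYP-D3(BJ)/ma-def2-SVP does. ωB97M-V/def2-TZVP also gives this step a reaction energy of -42.3 kcal/mol in free energy.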